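`Fc1ccc([N:4]=[N+:2]=[N-:5])cc1.C[C:9]#[C:3]CO`

Take a look at the drawn structures with me, starting with the groups on the reacting atoms. All four members use the same azide, `[N-:5]=[N+:2]=[N:4]c1ccc(F)cc1`. Its chain of three nitrogens runs N4, N2, N5, with the fluorophenyl ring on N4 and nothing else on the terminal N5. The other partner is an alkyne with a methyl group on C9 in every member. What changes from member to member? Only the group on C3, the other alkyne carbon. Here is one member written out, the hydroxymethyl case: `Fc1ccc([N:4]=[N+:2]=[N-:5])cc1.C[C:9]#[C:3]CO>>C[c:9]1[n:4](-c2ccc(F)cc2)[n:2][n:5][c:3]1CO`.

Which bonds must form? You can read them off the drawing. Two bonds form, N4-C9 and N5-C3, and they close the ring. At the transition state of the hydroxymethyl member the reacting atoms form a ring of five atoms: N4, N2, N5, C3 and C9. In the drawn product of every member you find a ring of three nitrogens and two carbons, with C9-C3, drawn triple in the alkyne, as one of its sides. The varied group sits on the carbon that bonds to N5, and the methyl group sits on the carbon that bonds to N4.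

Now put the four alkynes side by side. In `C[C:9]#[C:3]CO`, the hydroxymethyl partner, a carbon sits directly on C3, and that carbon bears the hydroxyl oxygen. In `C[C:9]#[C:3]C(F)(F)F`, the trifluoromethyl partner, a carbon also sits directly on C3, and that carbon bears three fluorines. In `C[C:9]#[C:3]OC`, the methoxy partner, an oxygen sits directly on C3. In `C[C:9]#[C:3]SC`, the methylthio partner, a sulfur sits there. Each of those two atoms carries a methyl group. That gives you two groups of two as drawn: carbon on C3, or oxygen and sulfur on C3. Keep those two groups in mind for what comes.

What would a forecaster say with only these drawings in hand? The forecaster reasoned that the barrier would respond to whatever makes the alkyne strongly electron-poor or strongly polarised. It reasoned that the trifluoromethyl group would pull down the alkyne's empty orbital and make the triple bond easier to bend. The forecaster concluded that this member would have the lowest barrier. The forecaster argued that the methoxy group would polarise the triple bond and make C3 the electrophilic end. It reasoned that the terminal N5 would meet C3 in a polarity-matched way (a mistaken premise, since the azide's nucleophilic end is the substituted N4), and that this would put the methoxy member second. The forecaster judged that sulfur would overlap less well with the alkyne, and that the methylthio member would come third. The forecaster thought that the hydroxyl group would sit too far from the alkyne to help, and that the hydroxymethyl member would have the highest barrier.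

Time for the calculation. What follows is electronic energy at ωB97M-V/def2-TZVP on geometries from B3LYP-D3(BJ)/def2-SVP in the gas phase wherever nothing else is named, with each barrier counted from the complex of the two partners. How high are the barriers? The blind forecast that the barriers would rise in the order the trifluoromethyl member, the methoxy member, the methylthio member and the hydroxymethyl member does not hold: in rising order of the barrier in electronic energy above the complex of the two partners at ωB97M-V/def2-TZVP//B3LYP-D3(BJ)/def2-SVP in the gas phase: the trifluoromethyl member, 23.8 kcal/mol; the hydroxymethyl member, 25.4 kcal/mol, and the methylthio member, 25.9 kcal/mol, about the same; the methoxy member, 28.3 kcal/mol. Across the four you have a range of 4.5 kcal/mol between the lowest and the highest value of the barrier in electronic energy above the complex of the two partners at ωB97M-V/def2-TZVP//B3LYP-D3(BJ)/def2-SVP in the gas phase in the series. Beside it stands a range of 2.8 kcal/mol between the lowest and the highest value of the barrier in electronic energy above the complex of the two partners at B3LYP-D3(BJ)/def2-SVP in the gas phase in the series.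

Which other quantity moves along with these barriers? Take them one at a time, beginning with the state of the bonds at the saddle point. The charges are IAO charges and the bond orders are of Wiberg's kind, in the IAO basis, at B3LYP-D3(BJ)/def2-SVP. Where on the path does the transition state sit? The transition state is early in all four members. For the two members with carbon on C3, on average the two forming bonds stand at 21% of their change in bond order at the transition state of the trifluoromethyl member, and on average the two forming bonds stand at 21% of their change in bond order at the transition state of the hydroxymethyl member. With sulfur or oxygen on C3, on average the two forming bonds stand at 22% of their change in bond order at the transition state of the methylthio member, and on average the two forming bonds stand at 20% of their change in bond order at the transition state of the methoxy member.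

How evenly do the two new bonds share the change? In the first group you have a synchronicity of 0.92 at the transition state of the trifluoromethyl member and a synchronicity of 0.88 at the transition state of the hydroxymethyl member. In the second group you have a synchronicity of 0.94 at the transition state of the methylthio member and a synchronicity of 0.92 at the transition state of the methoxy member. Bond by bond, N5-C3 and N4-C9 are about equally far along at the transition state of the trifluoromethyl member. At the transition state of the methylthio member, N5-C3 and N4-C9 are about equally far along.

What about the distance at the carbon with the varied group? With carbon on C3 you find an N5-C3 distance of 2.12 Å at the transition state of the trifluoromethyl member and an N5-C3 distance of 2.11 Å at the transition state of the hydroxymethyl member. With sulfur or oxygen on C3 you find an N5-C3 distance of 2.15 Å at the transition state of the methylthio member and an N5-C3 distance of 2.15 Å at the transition state of the methoxy member.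

Now the two ends of the path. In rising order of the reaction energy in electronic energy between the minima at the two ends of the path at ωB97M-V/def2-TZVP//B3LYP-D3(BJ)/def2-SVP in the gas phase: the methoxy member, -74.4 kcal/mol; the trifluoromethyl member, -68.2 kcal/mol; the hydroxymethyl member, -65.6 kcal/mol; the methylthio member, -64.5 kcal/mol. Does the reaction energy go along with the barrier here? Among the four members, in three of the five pairs that differ in both, the lower barrier in electronic energy above the complex of the two partners at ωB97M-V/def2-TZVP//B3LYP-D3(BJ)/def2-SVP in the gas phase goes with the higher reaction energy between the minima at the two ends of the path, in the other two with the lower: the two do not go one way together.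

Now the charges at the transition state, starting at N5, the terminal nitrogen. In rising order of the charge on N5 at the transition state: the hydroxymethyl member, -0.17 e, and the methoxy member, -0.17 e, about the same; the methylthio member, -0.13 e, and the trifluoromethyl member, -0.12 e, about the same. Next comes C9, the carbon with the methyl group. In rising order of the charge on C9 at the transition state: the methoxy member, -0.08 e; the methylthio member, -0.03 e; the hydroxymethyl member, 0.00 e; the trifluoromethyl member, 0.05 e. Does the charge on C9 go along with the barrier here? Among the four members, in every pair that differs in both, the lower barrier in electronic energy above the complex of the two partners at ωB97M-V/def2-TZVP//B3LYP-D3(BJ)/def2-SVP in the gas phase goes with the more positive charge on C9 at the transition state.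

Now C3, the carbon that bears the varied group. In rising order of the charge on C3 at the transition state: the methylthio member, -0.23 e; the trifluoromethyl member, -0.14 e; the hydroxymethyl member, -0.07 e; the methoxy member, 0.11 e. Does the charge on C3 go along with the barrier here? Among the four members, in four of the five pairs that differ in both, the lower barrier in electronic energy above the complex of the two partners at ωB97M-V/def2-TZVP//B3LYP-D3(BJ)/def2-SVP in the gas phase goes with the more negative charge on C3 at the transition state, in the other one with the more positive.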